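`c1ccc(/[CH:6]=[CH:2]\[CH2:7][O:5][CH:1]=[CH2:4])nc1`

Bonds to make and break here: C4-C6 forms and O5-C7 breaks. That is one new carbon-carbon bond and one lost carbon-oxygen bond. In the same step C1-O5 rises to a double bond, C7-C2 rises to a double bond, C4-C1 drops to a single bond and C2-C6 drops to a single bond. The whole change, labelled: `c1ccc(/[CH:6]=[CH:2]\[CH2:7][O:5][CH:1]=[CH2:4])nc1>>c1ccc([C@H:6]([CH2:4][CH:1]=[O:5])[CH:2]=[CH2:7])nc1`.

The reactant `C=COC/C=C\c1ccccn1`, with labels `c1ccc(/[CH:6]=[CH:2]\[CH2:7][O:5][CH:1]=[CH2:4])nc1`, is an ether. O5 has two carbon neighbours. On one side sits C1, which carries one hydrogen and is double-bonded to the terminal methylene carbon C4, making a vinyl group on oxygen. On the other side sits the methylene carbon C7, attached to C2. C2 and C6 are the two carbons of an alkene, each with one hydrogen, drawn as the (Z) isomer. C6 also carries a pyridine ring, attached through the ring carbon next to the ring nitrogen. That ring has six members, five carbons and one nitrogen, and none of its atoms is labelled.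

Read along the chain, the reacting atoms run C4, C1, O5, C7, C2, C6: six atoms, with C4 and C6 at the two ends. The new bond links these ends, and the break falls in the middle of the chain.

The product `C=C[C@@H](CC=O)c1ccccn1`, with labels `c1ccc([C@H:6]([CH2:4][CH:1]=[O:5])[CH:2]=[CH2:7])nc1`, is an open-chain aldehyde. O5 ends up as the aldehyde oxygen on C1. C4 is a methylene carbon between C1 and C6. C7 is a terminal methylene carbon on C2, so C2 and C7 make up a vinyl group on C6. The pyridine ring stays on C6, attached through the same ring carbon. C6 carries four different groups, hydrogen, the pyridine ring, the vinyl group and the arm through C4 to the aldehyde, and it is drawn as a stereocentre of one configuration.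

As drawn, this reaction is a Claisen-type [3,3]-sigmatropic rearrangement of an allyl vinyl or allyl aryl ether, sulfide or amine; a card of that class is counted over 49 such reactions that we have computed ourselves, each with a path that joins its two ends; all of them are computed here along the path that passes through a boat-shaped saddle point, start from a 6-substituted allyl vinyl ether, and vary in the (Z) group on the end carbon of the allyl part. Energies are electronic energies at ωB97M-V/def2-TZVP//B3LYP-D3(BJ)/def2-SVP in the gas phase; a barrier counts from the minimum at the reactant end of the path. Eight of ten barriers of the card lie between 37.4 kcal/mol and 41.1 kcal/mol; the median is 39.8 kcal/mol. As an estimate for a member left out, the median of the others has a mean absolute error of 1.4 kcal/mol; for 82% of the members it lies within two kcal/mol. Left out in its turn, this reaction is given 39.6 kcal/mol. Its calculated barrier is 41.3 kcal/mol. This barrier lies over the upper end of the span in which eight of ten of the card's barriers lie. At 1.7 kcal/mol too low, the estimate's miss is about as large as the card's mean error of 1.4 kcal/mol. At the saddle point, C4-C6 measures 2.44 Å to 2.52 Å in eight of ten of the card's reactions, 2.49 Å by the card's estimate and 2.49 Å in the calculation; O5-C7 measures 1.97 Å to 2.10 Å in eight of ten of the card's reactions, 2.03 Å by the card's estimate and 2.06 Å in the calculation. Judged by how far the bond changes have come, the transition state is central.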